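`CC(C)/[CH:3]=[CH:9]/C.FC(F)(F)[C:4](=[O:1])[O:2][OH:8]>>CC(C)[C@H:3]1[C@H:9](C)[O:8]1.FC(F)(F)[C:4]([OH:1])=[O:2]`

`CC(C)/[CH:3]=[CH:9]/C.C[C:4](=[O:1])[O:2][OH:8]>>CC(C)[C@H:3]1[C@H:9](C)[O:8]1.C[C:4]([OH:1])=[O:2]`

As drawn, from left to right, either reaction is an epoxidation of an alkene by a peracid (the Prilezhaev reaction).

One group separates the two structures: C4 of the peracid carries a trifluoromethyl group in the trifluoromethyl member and a methyl group in the methyl member. Everything else in the drawings is shared. The alkene is the same molecule in both, with C3 bearing an isopropyl group, C9 bearing a methyl group and the double bond C9-C3 between them. In the peracid, C4 is doubly bonded to O1 and singly bonded to O2, and O2 is joined to O8, which carries H8. In both reactions O8 forms new bonds to C9 and to C3, while O8-O2 breaks and O8-H8 breaks; H8 moves to O1, where the new bond H8-O1 forms. C9-C3 drops to a single bond, C4-O1 drops to a single bond, and O2-C4 rises to a double bond. The changed group stands on C4, an atom that keeps both its oxygen neighbours and neither gains nor loses a bond as drawn; O1 and O2, which do, are its direct neighbours. The products are an epoxide, a three-membered ring of C3, C9 and O8, and a carboxylic acid: trifluoroacetic acid in the trifluoromethyl member, acetic acid in the methyl member.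

Two barriers that lie 1.0 kcal/mol or less apart count as too close to call; the zero of both barriers is the separated molecules; no structure is optimised anew for the other kind of energy: geometries and harmonic frequencies are those of B3LYP-D3(BJ)/def2-SVP; every barrier below is computed at B3LYP-D3(BJ)/def2-SVP in the gas phase; 298.15 K and 1 atm, ideal gas, are the conditions of the free energies; the free energy, unlike the electronic energy, counts that two separate molecules give up free motion to reach one saddle point.

In electronic energy the barrier is 3.1 kcal/mol for the trifluoromethyl member and 9.2 kcal/mol for the methyl member; between the two lies a gap of 6.1 kcal/mol, the trifluoromethyl member being the lower.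

In free energy, the trifluoromethyl member has a barrier of 14.4 kcal/mol and the methyl member one of 20.1 kcal/mol: the trifluoromethyl member has the lower one, by 5.7 kcal/mol.

From electronic energy to free energy the trifluoromethyl member's barrier moves by +11.3 kcal/mol and the methyl member's by +10.9 kcal/mol; the gap between the two, counted as the methyl member's barrier less the trifluoromethyl member's, changes from +6.1 kcal/mol to +5.7 kcal/mol, by 0.4 kcal/mol.

For the 551 pairs counted in this class, which 404 reactions make up, a single barrier moves by a median of 10.9 kcal/mol, the gap of a pair by a median of 0.3 kcal/mol, signs left aside; eight of ten gaps keep within 0.8 kcal/mol; among the 390 pairs with a called gap in electronic energy the order is the same in free energy for 361, the other way round for none and too close to call for 29; this pair is among those counted.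

As for a further pair of this class, the gap in free energy is usually found within 0.8 kcal/mol of the gap in electronic energy; a single barrier is another matter: its median move, 10.9 kcal/mol, is at least twice the gap's, 0.3 kcal/mol; what is counted is how the change of the kind of energy carries through a pair, not the error of the harmonic treatment.

The gap of this pair moves by 0.4 kcal/mol, which lies within the 0.8 kcal/mol of eight in ten; and the order stands: the lower barrier is the trifluoromethyl member's in electronic energy and in free energy.

How often such an estimate holds was counted on some computed cases of the class; for further cases it may hold less often.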